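Let us start at the board with what is drawn. The propyl member is `C/[CH:8]=[CH:6]/[CH:9]=[CH:1]/Cl.CCC[CH:5]=[O:4]>>CCC[C@H:5]1[C@@H:8](C)[CH:6]=[CH:9][C@@H:1](Cl)[O:4]1`. The diene `C/[CH:8]=[CH:6]/[CH:9]=[CH:1]/Cl` carries a methyl group on C8 and a chlorine on C1, its two ends. The aldehyde `CCC[CH:5]=[O:4]` has its propyl group on the carbonyl carbon C5, and O4 is the other end of the carbonyl. In the second member the diene stays and the aldehyde is `[O:4]=[CH:5]C(F)F`, with a difluoromethyl group on C5.

Two bonds form: C8-C5 and C1-O4. C5-O4, C8-C6 and C9-C1 each drop to a single bond, and C6-C9 rises to a double bond. The one change sits on C5, an atom that gains a bond. Everything else in the two reactions is drawn alike.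

What should that change do? From the structures the forecaster expected a propyl group to donate weakly and to leave C5 less electrophilic. The two fluorine atoms on the neighbouring carbon should pull electron density away and make C5 more electrophilic. That pull should also bring the empty orbital of the carbonyl down in energy. The forecaster judged that the strength of the aldehyde as an acceptor would control the barrier. The forecaster expected the difluoromethyl member to have the lower barrier, and it guessed a size for the gap.

Unless something else is named, barriers are counted from the separated molecules and given in electronic energy, in the gas phase, at ωB97M-V/def2-TZVP//B3LYP-D3(BJ)/def2-SVP. Taking the direction of the effect, the blind forecast that the difluoromethyl member would have the lower barrier holds: the barrier in electronic energy above the separated molecules at ωB97M-V/def2-TZVP//B3LYP-D3(BJ)/def2-SVP in the gas phase for the difluoromethyl member, 19.5 kcal/mol, is lower than that for the propyl member, 26.3 kcal/mol. The blind forecast of 5.0 kcal/mol for the gap by which the difluoromethyl member would lie below the other, both barriers taken in electronic energy above the separated molecules at ωB97M-V/def2-TZVP//B3LYP-D3(BJ)/def2-SVP in the gas phase, came out 1.8 kcal/mol too small, which counts as a hit. In the calculation, the barrier in electronic energy above the separated molecules at ωB97M-V/def2-TZVP//B3LYP-D3(BJ)/def2-SVP in the gas phase of the propyl member lies 6.8 kcal/mol above that of the difluoromethyl member.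

Now we look at each transition state. The reacting atoms form a ring of six atoms in each, and the shape is endo for each member. We start with C8-C5, the bond that forms on the atom with the changed group, and then take C1-O4 beside it. The bond orders are of Wiberg's kind, in the IAO basis, at B3LYP-D3(BJ)/def2-SVP. At the transition state of the difluoromethyl member, C8-C5 is further along than C1-O4, and at the transition state of the propyl member, C8-C5 is further along than C1-O4. The two members are about the same in the mean share of their change in bond order that the two forming bonds have made, the share of its change in bond order that C8-C5 has made and the share of its change in bond order that C1-O4 has made, all at the transition state.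

How evenly do the two new bonds change? The synchronicity at the transition state of the difluoromethyl member, 0.71, is smaller than that at the transition state of the propyl member, 0.78.

Where does the step end? In both members the drawn product is a six-membered ring holding O4, with the chlorine on C1 and the methyl group on C8. The reaction energy in electronic energy between the separate, relaxed molecules of the two sides at ωB97M-V/def2-TZVP//B3LYP-D3(BJ)/def2-SVP in the gas phase for the difluoromethyl member, -32.3 kcal/mol, is lower than that for the propyl member, -27.3 kcal/mol.

Beside the first pair of barriers we write a second pair: the barrier in electronic energy above the separated molecules at B3LYP-D3(BJ)/def2-SVP in the gas phase for the difluoromethyl member, 13.2 kcal/mol, is lower than that for the propyl member, 22.2 kcal/mol.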